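Which bonds have to be made and broken in `CC[C:3](=[CH2:2])[CH:4]=[O:8].C1C[CH:6]=[CH:7]O1>>CC[C:3]1=[CH:4][O:8][C@@H:6]2CCO[C@@H:7]2[CH2:2]1`? The step drawn here, read from left to right, is a hetero-Diels-Alder reaction of a heterodiene with an alkene. What are you looking at on each side of the plus sign? The heterodiene is a chain of four atoms: the methylene end C2, then C3, which carries an ethyl group, then the aldehyde carbon C4 with its oxygen O8. The alkene sits in a five-membered ring with one ring oxygen. Its double bond C7-C6 joins C7, which bears that ring oxygen, to C6, which bears a ring methylene. Which ends meet? C2 forms a new bond to C7, and O8 forms a new bond to C6. Does any bond break outright? None does: C2-C3, C4-O8 and C7-C6 each drop to a single bond, and C3-C4 rises to a double bond. What is new in the product? You now have a six-membered ring holding O8, fused to the five-membered ring along C7-C6, with C6 bearing O8 and C7 bearing C2. In this class two molecules meet at the saddle point; its barriers here are measured from the separated molecules, at B3LYP-D3(BJ)/def2-SVP, gas phase, on that level's own geometries and harmonic frequencies. The zero-point energy is the vibrational energy left at absolute zero; the saddle point's share less the starting point's is added to the electronic barrier. In electronic energy the barrier is 20.9 kcal/mol, with zero-point energy 22.4 kcal/mol: this step's correction comes to +1.5 kcal/mol. 153 of this class's steps give a median correction of +1.7 kcal/mol; their middle four fifths span +1.4 kcal/mol to +2.0 kcal/mol; the step told here lies inside that range. Adding 1.7 kcal/mol to the electronic barrier of each of these steps gave the one with zero-point energy to within 0.3 kcal/mol in at least four cases in five: the margin to keep. For this step the sum is 22.6 kcal/mol, the computed barrier 22.4 kcal/mol: a gap of 0.2 kcal/mol, inside the margin. With the geometries unchanged, a better level, ωB97M-V/def2-TZVP, gives this step an electronic barrier of 28.4 kcal/mol.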